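In `C[CH:6](CC(N)=O)[C:9]#[N:1]>>C[CH:6](CC(N)=O)[N+:1]#[C-:9]`, the carbon C6 bears a methyl group, one hydrogen, a methylene group and the cyano group, whose carbon is C9 and whose nitrogen is N1. The steps of one class all share one pattern of changing bonds between the same elements; in this step a carbon-nitrogen bond forms and a carbon-carbon bond breaks; the members are steps that start from one molecule, taken from two public data sets and computed anew. Of a structure only the changing bonds, and which of them have an atom in common, decide on membership; 10 non-hydrogen atoms is the largest member's size.

The reactant is a nitrile on a chain of four carbons: a primary amide group stands at one end, its carbonyl carbon is joined to the methylene group, and that methylene group is joined to C6. The reactant carries no formal charges. C9 and N1 are joined by a triple bond, with N1 as the terminal atom of the cyano group and C9 as the link between N1 and C6. One molecule is drawn on each side of the arrow, and the two are isomers. C6-C9 breaks, and C6-N1 forms; the two bonds have C6 in common. In the product, an isonitrile, N1 is bonded to C6 and to C9 and bears a formal positive charge, while C9 is terminal and bears a formal negative charge.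

Both barriers count from the minimum at the reactant end of the path, at B3LYP-D3(BJ)/def2-SVP in the gas phase, with geometries and harmonic frequencies of that level; in this class one molecule passes through the saddle point. No vibration is ever at rest; what all of them keep at absolute zero is the zero-point energy, and its change enters the barrier. For this step the calculation gives 61.9 kcal/mol in electronic energy and 59.9 kcal/mol with zero-point energy: its correction is -2.0 kcal/mol. Among 250 steps of this class the correction runs from -3.1 kcal/mol to -1.7 kcal/mol in four cases of five, with -2.1 kcal/mol as its median; the step told here lies inside that range. On a further step of the class take 2.1 kcal/mol off the electronic barrier and keep a margin of 1.0 kcal/mol: that held in at least four of five counted steps. Here: 59.8 kcal/mol with the median correction, 59.9 kcal/mol by the calculation: 0.1 kcal/mol apart, inside the margin.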